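Two rings lie in front of me. The reactants are `CCC[C@H:8]1[CH2:3][C:2](=O)[O:5]1` and `O=[C:2]1[CH2:3][C@@H:8](C(=O)C(F)(F)F)[O:5]1`, both four-membered lactones. C8 holds the ring oxygen O5. C3 is the ring methylene, and C2 is the carbonyl carbon. C3-C2 breaks. C8-O5 breaks. C3-C8 rises to a double bond, and O5-C2 rises to a double bond. The ring opens into an alkene and carbon dioxide.

One thing differs. The group on C8 is propyl in one member and trifluoroacetyl in the other. It stands directly on a reacting atom, one that loses its bond to O5. That is my site to watch.

I will need charges and bond orders for these atoms, and the charges are IAO charges and the bond orders are of Wiberg's kind, in the IAO basis, at B3LYP-D3(BJ)/def2-SVP.

The forecaster reasoned that the carbon-oxygen bond would break ahead of the carbon-carbon bond. It reasoned that C8 would then carry a share of positive charge. The forecaster argued that a propyl chain should stabilize that charge. It thought that a trifluoroacetyl group would make that charge costly. The forecaster judged that conjugation with the ketone would recover only part of the penalty. It concluded that the propyl member would have the lower barrier, and it guessed a figure for the gap.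

Barriers are counted from the reactant at its lowest located minimum; unless something else is named they are given in electronic energy, in the gas phase, at ωB97M-V/def2-TZVP//B3LYP-D3(BJ)/def2-SVP. The blind forecast that the propyl member would have the lower barrier holds: the barrier in electronic energy above the reactant at its lowest located minimum at ωB97M-V/def2-TZVP//B3LYP-D3(BJ)/def2-SVP in the gas phase for the propyl member, 40.5 kcal/mol, is lower than that for the trifluoroacetyl member, 45.5 kcal/mol. On the size of the gap, the blind forecast of 5.0 kcal/mol for the gap by which the propyl member would lie below the other, both barriers taken in electronic energy above the reactant at its lowest located minimum at ωB97M-V/def2-TZVP//B3LYP-D3(BJ)/def2-SVP in the gas phase, came out exactly right, which counts as a hit. With trifluoroacetyl on C8 in place of propyl, the barrier in electronic energy above the reactant at its lowest located minimum at ωB97M-V/def2-TZVP//B3LYP-D3(BJ)/def2-SVP in the gas phase of the trifluoroacetyl member lies 5.0 kcal/mol above that of the propyl member.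

Now I look inside the two transition states. C8 is where the group stands. I take its bond to O5 and set it beside C3-C2. In the calculation, C8-O5 is further along than C3-C2 at the transition state of the propyl member. C8-O5 is further along than C3-C2 at the transition state of the trifluoroacetyl member.

Next I set the two members side by side. The two members are about the same in the mean share of their change in bond order that the two breaking bonds have made, the charge on C3 and the charge on C2, all at the transition state. The transition state is central in both members.

How evenly do the two breaking bonds move? The synchronicity at the transition state of the propyl member, 0.69, is smaller than that at the transition state of the trifluoroacetyl member, 0.75.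

Where does the step end? The reaction energy in electronic energy between the separate, relaxed molecules of the two sides at ωB97M-V/def2-TZVP//B3LYP-D3(BJ)/def2-SVP in the gas phase for the propyl member, -6.2 kcal/mol, is higher than that for the trifluoroacetyl member, -15.1 kcal/mol.

Back to the atoms. C8 holds the group. I check its charge. The charge on C8 at the transition state of the propyl member, 0.12 e, is more positive than that at the transition state of the trifluoroacetyl member, 0.03 e. O5 is the atom parting from C8. I check that one too. The charge on O5 at the transition state of the propyl member, -0.52 e, is more negative than that at the transition state of the trifluoroacetyl member, -0.48 e.

Does the barrier go along with the charge on O5 at the transition state?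

In this pair the lower barrier in electronic energy above the reactant at its lowest located minimum at ωB97M-V/def2-TZVP//B3LYP-D3(BJ)/def2-SVP in the gas phase goes with the more negative charge on O5 at the transition state.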